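Let us put the step on the board: `[NH2+:3](CCC)[C@@](OCC(F)(F)F)([O-:4])c1c(c(C)oc1C)S(=O)(Nc1cccs1)=O.c1[nH:5][c:1](=[O:9])ccc1>>[C@@]([OH:4])(OCC(F)(F)F)(c1c(oc(C)c1S(Nc1cccs1)(=O)=O)C)[NH:3]CCC.c1[n:5][c:1](ccc1)[OH:9]`.

The forecaster pictured the pyridone as a shuttle lying across the substrate. The change drawn is a proton relay by way of 2-pyridone that turns a zwitterionic tetrahedral adduct into the neutral form.

We read the drawing together. The substrate has a tetrahedral carbon that bears N3, O4, a trifluoroethoxy group and a furan ring. N3 carries a propyl group, two hydrogens with H3 among them, and a positive charge, and O4 carries a negative charge. The furan ring has two methyl groups and a sulfonamide joined to a thiophene ring. The pyridone is a six-membered ring in which N5 carries H5 and C1 carries O9 as a carbonyl oxygen. Across the arrow O4-H5 and H3-O9 form, while N3-H3 and N5-H5 break. In the products N3 is a neutral amine nitrogen, O4 is a hydroxyl oxygen, and the ring carries O9 as a hydroxyl group, with N5 bare of hydrogen.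

The forecaster reasoned that only the pyridone should stabilise this charge separation in the gas phase. It concluded that the neutral products should lie downhill of the substrate. A step of that kind should have a low barrier, and it should be an early one. The forecaster judged the two transfers to be concerted but asynchronous. It thought O4 the strongest base present, so H5 should be the proton further along. The forecaster expected a clear stretch of N5-H5 at the transition state, with H5 near the midpoint between N5 and O4. It reasoned, mistakenly, that the ammonium should lose much of its acidity only once the alkoxide is neutralised, a change that in fact makes the ammonium more acidic; it also reasoned that O9 should gain basicity as N5 gives up H5. The forecaster expected a moderate stretch of N3-H3 from these two premises.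

That leaves three things to ask: how high the barrier is, how long N3-H3 is at the saddle point, and how long N5-H5 is there. Now we turn to the calculation.

Both geometries and energies come from OrbMol v2, which is a neural network potential. Gas-phase electronic energy is meant, measured from the minimum at the start of the path; at the reactant end the molecules lie together as a single complex.

How high is the climb? The calculation arrives at a barrier that comes to 4.4 kcal/mol. The blind forecast of 3.0 kcal/mol for the barrier lay 1.4 kcal/mol too low. Only one starting conformer and arrangement of the partners was followed.

Now we go to the structures, and we look first at the two bonds that form. H3-O9 in the transition structure, 1.49 Å, is longer than O4-H5, 1.15 Å, and the product has O4-H5 at 0.99 Å at the end of the path and an H3-O9 distance of 1.00 Å in the path's last minimum.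

We take the bond orders next. The bond orders are Wiberg values, computed with GFN2-xTB. The two bonds that form carry a bond order of 0.50 for O4-H5 in the transition state and a bond order of 0.19 for H3-O9. The two that break carry a bond order of 0.69 for N3-H3 and a bond order of 0.36 for N5-H5. The carbonyl of the pyridone carries a bond order of 1.38 for O9-C1.

We come to N3-H3 on the substrate. The reactant has N3-H3 measuring 1.04 Å in the path's first minimum, and the saddle point has N3-H3 of length 1.10 Å at the transition state. The forecast of 1.15 Å for N3-H3 ended up 0.05 Å too long.

Then comes N5-H5 on the pyridone. The reactant has N5-H5 of length 1.05 Å at the start of the path. N5-H5 at the saddle point, 1.35 Å, is longer than N3-H3, 1.10 Å. The blind forecast of 1.30 Å for N5-H5 at the saddle point turned out 0.05 Å too short. The potential was built to copy ωB97M-V with def2-TZVPD. To agree with DFT on steps of this kind, the energy of the saddle point was lowered by three tenths of a kcal/mol. Zero-point energy is not part of the electronic energies, while a hydrogen moves in this step. A hydrogen bond that is not drawn joins a hydrogen on nitrogen of the substrate to a sulfonyl oxygen of the substrate at all three points.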